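Which bonds have to be made and broken in the step `FC(F)/[N:3]=[CH:8]/[O:1][c:5]1ccccc1>>FC(F)[N:3]([CH:8]=[O:1])[c:5]1ccccc1`, and what stands at the reacting atoms on each side of it? The step drawn here, read from left to right, is a Chapman rearrangement. The bond to be made is C5-N3 and the bond to be broken is C5-O1, while O1-C8 rises to a double bond and C8-N3 drops to a single bond. The left side is one neutral molecule, a phenyl formimidate with a difluoromethyl group on nitrogen. In it, O1 links two carbons, the ring carbon C5 and C8. C8 carries one hydrogen and is joined to N3 by the double bond. N3 has two partners, C8 and the carbon of the difluoromethyl group, and that carbon bears two fluorines and one hydrogen. The right side is also one neutral molecule, a formamide and an isomer of the reactant. O1 is now a carbonyl oxygen with C8 as its one partner. C8 bears O1, N3 and one hydrogen. N3 has three partners, all of them carbons: C8, C5 and the carbon of the difluoromethyl group. C5 passes from O1 to N3 as the point of attachment of the phenyl ring. All energies are electronic energies in the gas phase; both levels are run on one set of geometries, from B3LYP-D3(BJ)/def2-SVP; reaction energies are differences between the reactant and the product, each at its lowest located minimum. The reaction energy of this step is -16.5 kcal/mol at M06-2X/def2-TZVP, -17.7 kcal/mol at ωB97M-V/def2-TZVP; that is a shift of -1.2 kcal/mol. Over 151 counted steps of this class, the median shift is -1.2 kcal/mol and eight of ten fall between -1.7 kcal/mol and -0.7 kcal/mol; among those counted, this step lies inside that span. With a further step of this class in hand, its reaction energy at M06-2X/def2-TZVP less 1.2 kcal/mol stands for the one at ωB97M-V/def2-TZVP, with a margin of 0.5 kcal/mol, as far as that span reaches from the median; the margin tells how well the one level can stand in for the other in this class, not how accurate either is. On this step -16.5 kcal/mol less 1.2 kcal/mol gives -17.7 kcal/mol, which is the value computed at ωB97M-V/def2-TZVP to the tenth.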